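Student: Which molecules stand on each side of this step, and which bonds change, between which atoms?

Tutor: Let us take the drawing slowly, starting from the reaction itself: `C[S@@:7](=[O:4])[CH2:8][CH2:2]c1ccoc1>>C[S:7][OH:4].c1cc([CH:2]=[CH2:8])co1`.

As drawn, from left to right, this step is a sulfoxide syn elimination.

The left side is a single molecule, a methyl sulfoxide whose other sulfur substituent is a two-carbon chain ending in a furan ring. Look at the groups around the reacting atoms. S7 bears the methyl group, O4 through a double bond, and C8, and the sulfur is drawn with a defined configuration. C8 is a methylene carbon bonded to S7 and to C2. C2 is a second methylene carbon, with H2 as one of its two hydrogens and the furan ring as its remaining substituent, attached through a ring carbon.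

The right side has two molecules. One is a sulfenic acid, in which S7 bears the methyl group and a single bond to O4, and O4 carries the former H2. The other is a vinylfuran, in which C2 bears the ring and one hydrogen, and C8 is a methylene end. H2-O4 is the new bond. H2-C2 is gone, and C8-S7 is gone. H2 passes from C2 to O4, and C2-C8 rises to a double bond.

Both levels are run on one set of geometries, from B3LYP-D3(BJ)/def2-SVP; the energies are electronic, in the gas phase; reaction energies are differences between the separate, relaxed molecules of the two sides. From M06-2X/def2-TZVP to ωB97M-V/def2-TZVP this step's reaction energy goes from 15.0 kcal/mol to 17.1 kcal/mol; the shift is +2.1 kcal/mol. Within the class, over 87 counted steps, the same change of level shifts the reaction energy by +1.9 kcal/mol in the median, by +1.5 kcal/mol to +2.3 kcal/mol in eight of ten; this step is among those counted and lies inside that span. As to a further step of the class, add 1.9 kcal/mol to its reaction energy at M06-2X/def2-TZVP to estimate the one at ωB97M-V/def2-TZVP; 0.4 kcal/mol is the margin (how far that span reaches from its median); what the margin covers is the shift's spread among the counted steps, not the error of either level. Worked on this step, 15.0 kcal/mol plus 1.9 kcal/mol makes 16.9 kcal/mol; the calculation at ωB97M-V/def2-TZVP has 17.1 kcal/mol; the two values lie 0.2 kcal/mol apart, inside the margin.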